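Start with what is drawn in `Brc1ccc([C@@H:4]2[CH:8]=[CH:1][CH:5]=[CH:3]2)cc1`. C4 is the one saturated carbon of a five-membered ring. It carries the hydrogen H4 and the bromophenyl group. Its two ring neighbours, C8 and C3, are each the end of a double bond, and C1 and C5 make up the remainder of the ring. The bromine sits on the aryl ring at the position opposite the carbon joined to C4.

In the product `Brc1ccc([C:4]2=[CH:8][CH:1]=[CH:5][CH2:3]2)cc1` the hydrogen has moved one position round the ring. H4-C4 breaks and H4-C3 forms. The double bonds are redrawn to suit: C4-C8 rises to a double bond, C8-C1 drops to a single bond, C1-C5 rises to a double bond, and C5-C3 drops to a single bond. C3 is now the saturated carbon, and the aryl group stands on a carbon of the diene.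

The saddle point for this hydrogen shift, and the minima on both sides of it, were optimised at B3LYP-D3(BJ)/def2-SVP in the gas phase. How high is the barrier there? What do the other two levels give for the same step? By how much does each of them differ from the level of the geometry?

A word on the convention comes before any energy: barriers are counted from the reactant at its lowest located minimum; unless something else is named they are given in electronic energy, in the gas phase, at B3LYP-D3(BJ)/def2-SVP. For the barrier itself, keeping the structures of the saddle point and of the minima on both sides as B3LYP-D3(BJ)/def2-SVP gave them, the barrier in electronic energy above the reactant at its lowest located minimum in the gas phase is 23.2 kcal/mol at B3LYP-D3(BJ)/def2-SVP, 24.5 kcal/mol at B3LYP-D3(BJ)/def2-TZVP and 24.4 kcal/mol at M06-2X/6-31G(d).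

The reaction energy is the next question. The geometry's own level shows a reaction energy of -7.6 kcal/mol in electronic energy between the separate, relaxed molecules of the two sides at B3LYP-D3(BJ)/def2-SVP in the gas phase. With the other basis set comes a reaction energy of -7.0 kcal/mol in electronic energy between the separate, relaxed molecules of the two sides at B3LYP-D3(BJ)/def2-TZVP//B3LYP-D3(BJ)/def2-SVP in the gas phase. The third level yields a reaction energy of -6.4 kcal/mol in electronic energy between the separate, relaxed molecules of the two sides at M06-2X/6-31G(d)//B3LYP-D3(BJ)/def2-SVP in the gas phase.

Now the shifts of the barrier, in the same order of levels. In electronic energy in the gas phase, the change from B3LYP-D3(BJ)/def2-SVP to B3LYP-D3(BJ)/def2-TZVP//B3LYP-D3(BJ)/def2-SVP raises the barrier, counted from the reactant at its lowest located minimum, by 1.2 kcal/mol. In electronic energy in the gas phase, the change from B3LYP-D3(BJ)/def2-SVP to M06-2X/6-31G(d)//B3LYP-D3(BJ)/def2-SVP raises the barrier, counted from the reactant at its lowest located minimum, by 1.1 kcal/mol.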